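Which bonds have to be made and which have to be broken in `C=[C:2]=[O:6].C[CH:3]=[C:4]=O>>C=[C:2]1[O:6][C:4](=O)[C@@H:3]1C`? The step drawn here, read from left to right, is a [2+2] cycloaddition of two ketenes to a 4-alkylidene beta-lactone (the diketene type). You have two bonds to make, and each joins one molecule to the other: C3-C2 forms, and C4-O6 forms. And what has to be broken? Nothing breaks outright. C3-C4 drops to a single bond, and C2-O6 drops to a single bond.

Now take the molecules one at a time. The left-hand molecule is plain ketene: an unlabelled methylene carbon is double-bonded to C2, and C2 is double-bonded to O6. You can see that C2 carries two double bonds and stands in the middle of a chain of three atoms. What about the right-hand molecule? It is methylketene. Its C3 carries a methyl group and one hydrogen and is double-bonded to C4, and C4 is double-bonded to an unlabelled oxygen.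

Which atoms take part, then? From the left-hand molecule you have C2 and O6, from the right-hand molecule C3 and C4. The methylene carbon and the unlabelled oxygen stand outside the list of changing bonds, and you find each still double-bonded in the product as drawn.

What is new in the product? A four-membered ring runs through C2, O6, C4 and C3, with O6 as its one oxygen. C2 now bears the exocyclic methylene, C4 is the carbonyl carbon of the lactone, and C3, with its methyl group and hydrogen, is a stereocentre drawn with a defined configuration.

Electronic energies in the gas phase, barriers from the separated molecules; both levels on geometries from B3LYP-D3(BJ)/def2-SVP. This step's barrier is 20.5 kcal/mol at M06-2X/def2-TZVP and 19.6 kcal/mol at ωB97M-V/def2-TZVP: it moves by -0.9 kcal/mol. Its class, 266 steps computed alike, has a median of -0.9 kcal/mol for that change, with eight of ten from -1.8 kcal/mol to -0.3 kcal/mol: this step lies inside that span. What to allow for on a next step of this class computed alike: 0.9 kcal/mol around the barrier at M06-2X/def2-TZVP with the class's median added, as in eight of ten or more of these steps. On this step itself 20.5 kcal/mol with the median added gives 19.6 kcal/mol, 0.0 kcal/mol from the 19.6 kcal/mol at ωB97M-V/def2-TZVP: within that allowance.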